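Six atoms make the ring in which the bonds change at the saddle point, and I want them in front of me: `C1C[C:7](=[CH2:3])[C:4]1=[CH2:5].CC[C:8](C)=[S:9]>>CC[C@@:8]1(C)[CH2:5][C:4]2=[C:7](CC2)[CH2:3][S:9]1`. I walk the ring: C5, C4, C7, C3, S9, C8. C4 and C7 are neighbours in a four-membered ring, and each carries a methylene end, C5 on C4 and C3 on C7. In the partner, C8 carries an ethyl and a methyl group and is doubly bonded to S9. Two bonds form: C5-C8 and C3-S9. C4-C7 rises to a double bond. C5-C4, C7-C3 and C8-S9 each drop to a single bond. The step drawn here, read from left to right, is a hetero-Diels-Alder reaction of a diene with a thiocarbonyl compound. The saddle point here is the endo one.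

I take the saddle point and the minima on both sides as optimised at B3LYP-D3(BJ)/def2-SVP. Every other level is a single point on those geometries. How high is the barrier at the geometry's own level? What does each other level give on those structures? How far do the numbers lie from the first one? I fix my convention now. The level is B3LYP-D3(BJ)/def2-SVP in the gas phase, the energies are given in electronic energy and a barrier is counted from the separated molecules, unless something else is named.

The calculation gives a barrier of 6.2 kcal/mol at B3LYP-D3(BJ)/def2-SVP in the gas phase, in electronic energy, above the separated molecules. I change the basis set and write down a barrier of 6.1 kcal/mol at B3LYP-D3(BJ)/6-31G(d)//B3LYP-D3(BJ)/def2-SVP in the gas phase, in electronic energy, above the separated molecules. I keep that basis set and the step faces a barrier of 17.1 kcal/mol at B3LYP/6-31G(d)//B3LYP-D3(BJ)/def2-SVP in the gas phase, in electronic energy, above the separated molecules. The next name on that basis set brings a barrier of 8.9 kcal/mol at M06-2X/6-31G(d)//B3LYP-D3(BJ)/def2-SVP in the gas phase, in electronic energy, above the separated molecules. Now I go to the triple-zeta basis set, where the same structures carry a barrier of 14.6 kcal/mol at ωB97X-D/def2-TZVP//B3LYP-D3(BJ)/def2-SVP in the gas phase, in electronic energy, above the separated molecules. The last name there brings a barrier of 13.1 kcal/mol at ωB97M-V/def2-TZVP//B3LYP-D3(BJ)/def2-SVP in the gas phase, in electronic energy, above the separated molecules.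

Now the reaction energies, in the same order of levels. For the product I start with a reaction energy of -37.5 kcal/mol at B3LYP-D3(BJ)/def2-SVP in the gas phase, in electronic energy, between the separate, relaxed molecules of the two sides. The basis set changes and I note a reaction energy of -36.6 kcal/mol at B3LYP-D3(BJ)/6-31G(d)//B3LYP-D3(BJ)/def2-SVP in the gas phase, in electronic energy, between the separate, relaxed molecules of the two sides. Next comes a reaction energy of -26.8 kcal/mol at B3LYP/6-31G(d)//B3LYP-D3(BJ)/def2-SVP in the gas phase, in electronic energy, between the separate, relaxed molecules of the two sides. I write a reaction energy of -43.2 kcal/mol at M06-2X/6-31G(d)//B3LYP-D3(BJ)/def2-SVP in the gas phase, in electronic energy, between the separate, relaxed molecules of the two sides beneath it. The triple-zeta pair then brings a reaction energy of -38.1 kcal/mol at ωB97X-D/def2-TZVP//B3LYP-D3(BJ)/def2-SVP in the gas phase, in electronic energy, between the separate, relaxed molecules of the two sides. Its partner on my page is a reaction energy of -40.1 kcal/mol at ωB97M-V/def2-TZVP//B3LYP-D3(BJ)/def2-SVP in the gas phase, in electronic energy, between the separate, relaxed molecules of the two sides.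

Back to the barrier: how far does each level lie from the geometry's own? I begin with the change of basis set. With B3LYP-D3(BJ)/def2-SVP as the reference, B3LYP-D3(BJ)/6-31G(d)//B3LYP-D3(BJ)/def2-SVP moves the barrier, counted from the separated molecules, by no more than 0.1 kcal/mol, in electronic energy in the gas phase: the two values count as about the same. I move to the next name. With B3LYP-D3(BJ)/def2-SVP as the reference, B3LYP/6-31G(d)//B3LYP-D3(BJ)/def2-SVP gives a barrier, counted from the separated molecules, that is 10.9 kcal/mol higher, in electronic energy in the gas phase. I stay on that basis set for one more. With B3LYP-D3(BJ)/def2-SVP as the reference, M06-2X/6-31G(d)//B3LYP-D3(BJ)/def2-SVP gives a barrier, counted from the separated molecules, that is 2.7 kcal/mol higher, in electronic energy in the gas phase. The triple-zeta pair remains. With B3LYP-D3(BJ)/def2-SVP as the reference, ωB97X-D/def2-TZVP//B3LYP-D3(BJ)/def2-SVP gives a barrier, counted from the separated molecules, that is 8.4 kcal/mol higher, in electronic energy in the gas phase. One level is left. With B3LYP-D3(BJ)/def2-SVP as the reference, ωB97M-V/def2-TZVP//B3LYP-D3(BJ)/def2-SVP gives a barrier, counted from the separated molecules, that is 6.9 kcal/mol higher, in electronic energy in the gas phase.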